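Notes to self on the methoxy shift that closes a cyclopropane. What the forecaster could see: the two drawn structures, the list of bonds that change, the method and what was asked. What it could not see: any number. The step is `[H]/N=[C:6](/C/[CH:9]=[CH:7]\O)[O:8]C>>[H]/N=[C:6]1/C[CH:9]1[CH:7](O)[O:8]C`.

Reading the structures. In `[H]/N=[C:6](/C/[CH:9]=[CH:7]\O)[O:8]C`, C6 carries the imine nitrogen, the methoxy oxygen O8 and a methylene group. That methylene leads on to C9, and C9 is double-bonded to C7, which bears the hydroxyl group. In `[H]/N=[C:6]1/C[CH:9]1[CH:7](O)[O:8]C`, C6, the methylene carbon and C9 make a three-membered ring, and C7 now carries both the hydroxyl and the methoxy group. Written out by bond: C6-C9 forms, C7-O8 forms, C6-O8 breaks. The four reacting atoms C6, O8, C7 and C9 make up a ring of four atoms at the saddle point.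

The forecast, in brief. The forecaster reasoned that breaking the link from the methoxy oxygen to the imidate carbon would cost the conjugation of that group. It thought the hydroxyl-bearing carbon would be a reluctant acceptor for an incoming oxygen, since its own oxygen should push electrons toward it, but this mistakes the enol's polarity: the hydroxyl group enriches the far carbon, C9, and leaves C7 the more positive end. The forecaster argued that closing a small ring with an exocyclic double bond would add to the cost, so the barrier should be high. It expected the product to lie above the reactant, and it inferred that the transition state should therefore look like the product. On the lengths, the forecaster pictured the old carbon-oxygen bond as substantially stretched, and it expected the new one to be incomplete.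

Now the computed geometry, starting with the breaking bond. The optimised structures have C6-O8 measuring 1.36 Å at the reactant end of the path and C6-O8 measuring 1.81 Å at the transition state. On that distance, the forecast of 1.95 Å for C6-O8 came out 0.14 Å too long, which counts as a hit. Next the bond that O8 makes to its new carbon: the saddle point shows C7-O8 measuring 1.57 Å, against C7-O8 measuring 1.40 Å at the product end of the path. The blind forecast of 2.05 Å for C7-O8 at the transition state came out 0.48 Å too long. For completeness, the ring bond appears as C6-C9 measuring 2.07 Å, and the mode along the path has a single imaginary frequency of 485i cm-1.

How far along is each bond? A convention to fix: by bond order is meant the Wiberg bond order in the IAO basis, by charge the IAO charge, at B3LYP-D3(BJ)/def2-SVP. By that count, C6-C9 has made 37% of its change in bond order at the transition state, C7-O8 has made 73% of its change in bond order and C6-O8 has made 59% of its change in bond order. Averaged over these, the three forming and breaking bonds have made 56% of their change in bond order on average. As to where the saddle point lies on the path, the blind forecast that the transition state would be late does not hold: this is a central transition state.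

Finally the energies. Convention for these: the level is M06-2X/def2-TZVP//B3LYP-D3(BJ)/def2-SVP in the gas phase and the energies are given in electronic energy, unless something else is named; a barrier is counted from the minimum at the reactant end of the path. The calculation finds a reaction energy of 20.5 kcal/mol in electronic energy between the minima at the two ends of the path at M06-2X/def2-TZVP//B3LYP-D3(BJ)/def2-SVP in the gas phase. The climb to the saddle point comes out as a barrier in electronic energy above the minimum at the reactant end of the path at M06-2X/def2-TZVP//B3LYP-D3(BJ)/def2-SVP in the gas phase that comes to 79.9 kcal/mol. For this height, the blind forecast of 52.0 kcal/mol for the barrier in electronic energy above the minimum at the reactant end of the path at M06-2X/def2-TZVP//B3LYP-D3(BJ)/def2-SVP in the gas phase came out 27.9 kcal/mol too low.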